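In `CCO/[CH:7]=[CH:2]\[CH2:4][N:5]=[N+:8]=[N-:9]>>CCO[C@@H:7]([CH:2]=[CH2:4])[N:9]=[N+:8]=[N-:5]`, the bond N9-C7 has to form and the bond N5-C4 has to break. The step drawn here, read from left to right, is a [3,3]-sigmatropic shift of an allylic azide (Winstein rearrangement).

What else must change in the drawn structures? C2-C7 drops to a single bond and C4-C2 rises to a double bond, in the same step. N5, N8 and N9 make up the azide chain, with N5 bonded to C4 at one end and N9 free at the other. C7 carries the ethoxy group, and C4 begins as a methylene carbon. Does the ethoxy-bearing carbon take up N9 while C4 still holds N5, or does one bond move ahead of the other?

How wide are the gaps at the saddle point? For reference, the calculation has an N5-C4 distance of 1.49 Å at the reactant end of the path and an N9-C7 distance of 1.49 Å at the product end of the path. Between these two ends, the optimised structure has 2.27 Å for N9-C7 and 2.25 Å for N5-C4 at the transition state, and it shows a single imaginary frequency of 250i cm-1.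

Distances alone leave open how far the bonding has moved. For that, charges are IAO charges and bond orders are Wiberg bond orders in the IAO basis, at B3LYP-D3(BJ)/def2-SVP. N5-C4 has made 70% of its change in bond order at the transition state, while N9-C7 has made 27% of its change in bond order. Along the path N5-C4 changes before N9-C7, and the path runs in one stage. This is a central transition state.

What is the azide chain doing meanwhile? At the saddle point it has N8-N9 with a bond order of 1.89 at the transition state and N5-N8 with a bond order of 1.94.

Does charge shift on the atoms joining up? N9 goes from a charge of -0.22 e on N9 at the reactant end of the path to a charge of -0.38 e on N9 at the transition state. Its partner C7 goes from a charge of 0.07 e on C7 at the reactant end of the path to a charge of 0.17 e on C7 at the transition state.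

Now the height of the climb. For all energies here, barriers are counted from the reactant at its lowest located minimum; unless something else is named they are given in electronic energy with zero-point energy, in the gas phase, at ωB97M-V/def2-TZVP//B3LYP-D3(BJ)/def2-SVP. The calculation arrives at a barrier of 23.6 kcal/mol in electronic energy with zero-point energy above the reactant at its lowest located minimum at ωB97M-V/def2-TZVP//B3LYP-D3(BJ)/def2-SVP in the gas phase.

What does a continuum medium do to that climb? Going from the gas phase to the SMD (solvation model based on density) continuum model of acetonitrile at B3LYP-D3(BJ)/def2-SVP, in electronic energy, lowers the barrier, counted from the reactant at its lowest located minimum, by 3.5 kcal/mol.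

Where does the step end? Between its two sides the calculation places a reaction energy of 0.0 kcal/mol in electronic energy with zero-point energy between the separate, relaxed molecules of the two sides at ωB97M-V/def2-TZVP//B3LYP-D3(BJ)/def2-SVP in the gas phase.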